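Let us start with what stands on the board. `COC(=O)[N:1]=[N+:3]=[N-:5].Clc1ccc([C:8]#[CH:2])cc1>>COC(=O)[n:1]1[n:3][n:5][cH:2][c:8]1-c1ccc(Cl)cc1` On the left, N1 of the azide carries the ester group, whose carbonyl carbon is bonded directly to that nitrogen and which ends in a methoxy group. N3 is the central nitrogen of the chain, and N5 is its terminal nitrogen, with no substituent at all. In the alkyne, C8 carries the para-chlorophenyl group, while C2 carries just its hydrogen. Two bonds form: N1-C8 and N5-C2. On the right we have a five-membered ring in which the ester group on N1 and the chlorophenyl group on C8 stand on neighbouring ring atoms.

The step drawn here, read from left to right, is a 1,3-dipolar cycloaddition of an azide to an alkyne.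

The saddle point and the minima on both sides are optimised at B3LYP-D3(BJ)/def2-SVP, and each other level here is a single point on those geometries. So we have two questions on the board. How high is this one saddle point at each level? And how many kilocalories separate each barrier from the one at the geometry's own level? The level is B3LYP-D3(BJ)/def2-SVP in the gas phase, the energies are given in electronic energy and a barrier is counted from the separated molecules, unless something else is named.

We begin at home, where the calculation has a barrier of 13.5 kcal/mol at B3LYP-D3(BJ)/def2-SVP in the gas phase, in electronic energy, above the separated molecules. On the same structures, the first single point brings a barrier of 21.2 kcal/mol at B3LYP/def2-SVP//B3LYP-D3(BJ)/def2-SVP in the gas phase, in electronic energy, above the separated molecules. The second single point brings a barrier of 21.0 kcal/mol at ωB97M-V/def2-TZVP//B3LYP-D3(BJ)/def2-SVP in the gas phase, in electronic energy, above the separated molecules.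

Now we look at the far end of the step, the ring against the two starting molecules. At home we write down a reaction energy of -63.9 kcal/mol at B3LYP-D3(BJ)/def2-SVP in the gas phase, in electronic energy, between the separate, relaxed molecules of the two sides. The first single point gives us a reaction energy of -56.9 kcal/mol at B3LYP/def2-SVP//B3LYP-D3(BJ)/def2-SVP in the gas phase, in electronic energy, between the separate, relaxed molecules of the two sides. The second one yields a reaction energy of -63.0 kcal/mol at ωB97M-V/def2-TZVP//B3LYP-D3(BJ)/def2-SVP in the gas phase, in electronic energy, between the separate, relaxed molecules of the two sides.

Back to the saddle point, and to the distance between the levels. We take the dispersion term on its own: at B3LYP-D3(BJ)/def2-SVP, in electronic energy, the D3(BJ) dispersion term lowers the barrier, counted from the separated molecules, by 7.7 kcal/mol. We turn then to the second single point: from B3LYP-D3(BJ)/def2-SVP to ωB97M-V/def2-TZVP//B3LYP-D3(BJ)/def2-SVP the barrier, counted from the separated molecules, rises by 7.5 kcal/mol; both barriers are in electronic energy in the gas phase.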